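The isopropyl member: `C[CH:3]=[N+:4]=[N-:1].CC(C)[C:9]#[CH:2]>>CC(C)[C:9]1=[CH:2][C@H:3](C)[N:4]=[N:1]1`

The methoxymethyl member: `C[CH:3]=[N+:4]=[N-:1].COC[C:9]#[CH:2]>>COC[C:9]1=[CH:2][C@H:3](C)[N:4]=[N:1]1`

Taken from left to right as drawn, each of the two reactions is a 1,3-dipolar cycloaddition of a diazo compound to an alkyne.

One group is swapped: the isopropyl member has an isopropyl group on C9, and the methoxymethyl member has a methoxymethyl group there. On both sides of each reaction, this group sits directly on an atom whose bonds change: C9 is an alkyne carbon on the left and a ring carbon on the right. The left-hand side of each reaction holds two molecules. One is the diazo compound, a chain C3, N4, N1 with a methyl group on C3, a formal positive charge on N4 and a formal negative charge on N1. The other is the terminal alkyne, its triple bond running between C2 and C9. The right-hand side holds one uncharged five-membered ring of C9, C2, C3, N4 and N1. Two bonds are new, C3-C2 and N1-C9. The triple bond C2-C9 is gone, replaced by a double bond, and the double bond C3-N4 drops to a single bond.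

A difference of 1.0 kcal/mol or less is too close to call; above that, the lower reaction energy is the more negative or less positive one; gas phase and electronic energy are common to the four reaction energies; the same structures, those optimised at B3LYP-D3(BJ)/def2-SVP, are used at both levels; one definition serves both members: right-hand side less left-hand side, taken between the separate, relaxed molecules of the two sides.

The isopropyl member's reaction energy at B3LYP-D3(BJ)/def2-SVP amounts to -57.1 kcal/mol, the methoxymethyl member's to -57.9 kcal/mol: a difference of 0.8 kcal/mol, too close to call.

At B3LYP-D3(BJ)/def2-TZVP the reaction energy of the isopropyl member is -52.0 kcal/mol and that of the methoxymethyl member -53.1 kcal/mol; the difference comes to 1.1 kcal/mol, and the lower value belongs to the methoxymethyl member.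

The methoxymethyl member's reaction energy less the isopropyl member's equals the energy of an exchange on paper, in which the methoxymethyl member's reaction runs forwards and the isopropyl member's backwards.

From B3LYP-D3(BJ)/def2-SVP to B3LYP-D3(BJ)/def2-TZVP, +5.1 kcal/mol is the shift of the isopropyl member's reaction energy and +4.8 kcal/mol that of the methoxymethyl member's; the difference was -0.8 kcal/mol and becomes -1.1 kcal/mol: a change of 0.3 kcal/mol.

For this class the count runs over 566 pairs, which draw on 491 reactions: by size, reaction energies shift by 5.3 kcal/mol in the median and differences change by 0.6 kcal/mol; eight in ten differences change by no more than 1.2 kcal/mol; ranking is possible at B3LYP-D3(BJ)/def2-SVP for 448 pairs: at B3LYP-D3(BJ)/def2-TZVP the ranking comes out the same in 390, opposite in 3, too close to call in 55; this pair is one of the pairs counted for the class.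

Given a further pair from this class, take the difference at B3LYP-D3(BJ)/def2-TZVP to be its value at B3LYP-D3(BJ)/def2-SVP: within 1.2 kcal/mol of that value eight times out of ten; the lower member stays the lower in 390 of 448 pairs that can be ranked; one reaction energy alone shifts by 5.3 kcal/mol in the median, at least double the 0.6 kcal/mol of a difference; what is measured is the change of level, not the error of either level.

Carried over unchanged, this pair's difference would be off by 0.3 kcal/mol, within the 1.2 kcal/mol allowed; no ranking can be given at B3LYP-D3(BJ)/def2-SVP; at B3LYP-D3(BJ)/def2-TZVP the methoxymethyl member is the lower.

How often such an estimate holds was counted on some computed cases of the class; for further cases it may hold less often.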